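As drawn, the reactant `CC[N:9](C)[O:2][C:6](C)(C)C` has a single bond between N9 and O2. N9 also carries an ethyl and a methyl group. O2 carries C6, a carbon that bears three methyl groups. In the product `CC[N+:9](C)([O-:2])[C:6](C)(C)C` the same carbon, with its three methyl groups, sits on N9, which now has four substituents and a formal positive charge, while O2 keeps only its bond to nitrogen and has a formal negative charge. Two bonds change: C6-N9 forms, and C6-O2 breaks. The tert-butyl group therefore moves from one atom to its direct neighbour, and C6, O2 and N9 are the three atoms to watch.

From these structures the forecaster reasoned that the three methyl groups on the migrating carbon would support positive charge there. It reasoned that the carbon would flatten as its bond to oxygen stretched, with the oxygen expected to keep the electrons. The nitrogen lone pair was then expected to capture the flattened carbon. The forecaster concluded that the bond to oxygen would change before the bond to nitrogen, and that the path would run in two stages through its single transition state. The forecaster also thought that the charge-separated product would be costly without a surrounding medium, so the transition state was expected to be late. For the barrier it expected a sum of that cost, the price of the bridged arrangement and a partial ionisation of the carbon-oxygen bond.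

Two conventions are needed for following the path: unless something else is named, an energy here is an electronic energy at B3LYP-D3(BJ)/def2-SVP in the gas phase, and a barrier is counted from the minimum at the reactant end of the path, and by bond order is meant the Wiberg bond order in the IAO basis.

Starting from the reactant end, the thing to look at is where C6 stands between its two heteroatom neighbours: at 22% of the stretch of the path in which the bonds change the electronic energy at B3LYP-D3(BJ)/def2-SVP in the gas phase is 52.2 kcal/mol above the minimum at the reactant end of the path, with C6-N9 at 2.19 Å (bond order 0.02), C6-O2 at 1.79 Å (0.75). What to look at next is the same pair of distances and bond orders near the top of the profile. Where does that top lie? In the calculation, the transition state comes at 67% of the stretch of the path in which the bonds change. Just beyond it, at 73% of the stretch of the path in which the bonds change the electronic energy at B3LYP-D3(BJ)/def2-SVP in the gas phase is 72.6 kcal/mol above the minimum at the reactant end of the path, with C6-N9 at 1.99 Å (bond order 0.43), C6-O2 at 2.06 Å (0.23).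

The climb itself comes out as a 73.1 kcal/mol barrier in electronic energy above the minimum at the reactant end of the path at B3LYP-D3(BJ)/def2-SVP in the gas phase. A single-point energy on the same geometries yields a 74.0 kcal/mol barrier in electronic energy above the minimum at the reactant end of the path at ωB97M-V/def2-TZVP//B3LYP-D3(BJ)/def2-SVP in the gas phase.

With these numbers in place the forecast can be assessed item by item. On the height of the climb, the blind forecast of 48.0 kcal/mol for the barrier in electronic energy above the minimum at the reactant end of the path at B3LYP-D3(BJ)/def2-SVP in the gas phase lies 25.1 kcal/mol under the calculated value. The blind forecast that the transition state would be late does not hold: judged by how far the bond changes have come, the transition state is central. As to the profile of the path, the forecast that the path would run in two stages does not hold: the path has a single stage. Concerning the sequence of the two bond changes, the forecast that C6-O2 would change before C6-N9 along the path has the numbers leaning in its favour: they put C6-O2 ahead, though not by enough on every measure for a firm call.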